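Here is what we have on the board today: `CC[C:5]#[N+:4][CH2-:7].C[C:1]#[C:9]c1ccccc1Cl>>CC[C:5]1=[N:4][CH2:7][C:1](C)=[C:9]1c1ccccc1Cl`. Let us read the left side slowly. C5 carries an ethyl group and is bonded to N4, and N4 is bonded to the methylene end C7. On the alkyne, C1 carries a methyl group and C9 carries a phenyl ring with a chlorine atom at its ortho position. Two bonds form, C5-C9 and C7-C1. C9-C1 and C5-N4 are each drawn triple on the left and double on the right. The product as drawn holds a five-membered ring.

The step drawn here, read from left to right, is a 1,3-dipolar cycloaddition of a nitrile ylide to an alkyne.

Before we look at any number, let us retell what a forecaster made of these structures. The forecaster expected a small frontier orbital gap between the two partners. It reasoned that the ylide is already bent toward the geometry of the saddle point. The forecaster thought that alkynes are a bit less reactive than alkenes toward such dipoles. It reasoned that a substituent at each end of the alkyne should raise the barrier a little. For the overall energy, the forecaster pictured a weak, charge-separated ylide and an alkyne pi bond traded for two strong carbon-carbon sigma bonds and a carbon-nitrogen double bond. It assumed that closing the ring should cost little.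

Now we turn to the calculation. Unless something else is named, barriers are counted from the separated molecules and given in electronic energy, in the gas phase, at ωB97M-V/def2-TZVP//B3LYP-D3(BJ)/def2-SVP. For this saddle point we write down a barrier that comes to 7.1 kcal/mol above the separated molecules, in electronic energy at ωB97M-V/def2-TZVP//B3LYP-D3(BJ)/def2-SVP in the gas phase. The blind forecast of 10.0 kcal/mol for the barrier in electronic energy above the separated molecules at ωB97M-V/def2-TZVP//B3LYP-D3(BJ)/def2-SVP in the gas phase proved 2.9 kcal/mol too high.

Let us walk through the kinds of energy, one at a time. Starting with the zero-point term, the barrier, counted from the separated molecules, moves by 0.9 kcal/mol when electronic energy with zero-point energy takes the place of electronic energy at B3LYP-D3(BJ)/def2-SVP in the gas phase: the two values count as about the same. Enthalpy brings us to a barrier that comes to 7.7 kcal/mol above the separated molecules, in enthalpy at ωB97M-V/def2-TZVP//B3LYP-D3(BJ)/def2-SVP in the gas phase. Next on the board comes free energy, with a barrier that comes to 20.9 kcal/mol above the separated molecules, in free energy (harmonic, 1 atm) at ωB97M-V/def2-TZVP//B3LYP-D3(BJ)/def2-SVP in the gas phase. Treating the low modes differently, we arrive at a barrier that comes to 21.6 kcal/mol above the separated molecules, in free energy (low modes after Grimme, 1 atm) at ωB97M-V/def2-TZVP//B3LYP-D3(BJ)/def2-SVP in the gas phase.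

The standard state of a free energy for dissolved molecules fixes each species at unit molar concentration, in place of a fixed gas pressure. On that footing we write a barrier that comes to 19.0 kcal/mol above the separated molecules, in free energy (harmonic, 1 M) at ωB97M-V/def2-TZVP//B3LYP-D3(BJ)/def2-SVP in the gas phase. With the low modes treated as before, we reach a barrier that comes to 19.7 kcal/mol above the separated molecules, in free energy (low modes after Grimme, 1 M) at ωB97M-V/def2-TZVP//B3LYP-D3(BJ)/def2-SVP in the gas phase.

Where does the step lead? The path ends with a reaction energy that comes to -89.4 kcal/mol between the minima at the two ends of the path, in electronic energy at ωB97M-V/def2-TZVP//B3LYP-D3(BJ)/def2-SVP in the gas phase. We also note a reaction energy that comes to -82.4 kcal/mol between the minima at the two ends of the path, in electronic energy at B3LYP-D3(BJ)/def2-SVP in the gas phase. The calculation adds a reaction energy that comes to -95.9 kcal/mol between the separate, relaxed molecules of the two sides, in electronic energy at ωB97M-V/def2-TZVP//B3LYP-D3(BJ)/def2-SVP in the gas phase. The blind forecast of -65.0 kcal/mol for the reaction energy in electronic energy between the separate, relaxed molecules of the two sides at ωB97M-V/def2-TZVP//B3LYP-D3(BJ)/def2-SVP in the gas phase proved 30.9 kcal/mol too high.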